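For the reaction `c1ccc([N+:6](=[CH2:7])[O-:9])cc1.N#CC[C:8]#[CH:3]>>N#CC[C:8]1=[CH:3][O:9][N:6](c2ccccc2)[CH2:7]1`, how high is the barrier, how long are the two new bonds at the transition state, and is that transition state early or late?

On seeing the structures, the forecaster reasoned that the phenyl group on N6 should slightly lower the reactivity of its molecule. The step drawn here, read from left to right, is a 1,3-dipolar cycloaddition of a nitrone to an alkyne. Partner A is `[CH2:7]=[N+:6]([O-:9])c1ccccc1`, which bears N6, C7 and O9, and partner B is `[CH:3]#[C:8]CC#N`, which bears C3 and C8.

The drawn structures settle the connections. N6 carries the phenyl group and a formal positive charge, and O9 carries a formal negative charge. C7 is the methylene end of partner A. C8 carries the cyanomethyl group, and C3 is the terminal carbon of partner B. Two bonds form, C7-C8 and O9-C3, and C7-N6 drops to a single bond, so a ring of five atoms closes. In the product, C8 and C3 are joined by a double bond, and N6 is bonded to O9, C7 and the phenyl group.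

The forecaster expected the cyanomethyl group to activate partner B only weakly, through induction. It also thought that the linear triple bond would be costly to distort. The forecaster inferred its barrier in enthalpy from these points. For the geometry, the forecaster pictured both bonds forming in one concerted but uneven move. It reasoned that the lone pair on O9 should interact strongly with C3, so O9-C3 should be the shorter forming bond. The forecaster expected C7-C8 to be the longer of the two, because C8 carries a substituent and the carbon end of the dipole should be the softer partner. The forecaster argued that the strongly exothermic ring closure would make the transition state early, with the ring only beginning to close.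

The geometry comes first. The optimised saddle point has C7-C8 measuring 2.22 Å at the transition state. The forecast of 2.30 Å for C7-C8 proved 0.08 Å too long, which counts as a hit. On the oxygen side, the same structure has O9-C3 measuring 2.13 Å. The forecast of 2.12 Å for O9-C3 proved 0.01 Å too short, which counts as a hit. The closed ring has C7-C8 measuring 1.51 Å at the product end of the path and O9-C3 measuring 1.35 Å.

Next comes the energy of the climb. The setting, unless another is named: enthalpy, ωB97M-V/def2-TZVP//B3LYP-D3(BJ)/def2-SVP, the gas phase, with a barrier measured from the separated molecules. Reaching the saddle-point shape takes 9.2 kcal/mol of electronic energy to distort partner A into its transition-state shape at B3LYP-D3(BJ)/def2-SVP in the gas phase. It also takes 10.0 kcal/mol of electronic energy to distort partner B into its transition-state shape at B3LYP-D3(BJ)/def2-SVP in the gas phase. Against these costs stands an electronic interaction energy of -15.3 kcal/mol between the two distorted partners at the transition state at B3LYP-D3(BJ)/def2-SVP in the gas phase. With the saddle point and the minima on both sides kept as optimised at B3LYP-D3(BJ)/def2-SVP, the barrier in enthalpy above the separated molecules in the gas phase comes to 4.7 kcal/mol at B3LYP-D3(BJ)/def2-SVP, 9.6 kcal/mol at M06-2X/6-311+G(d,p), 7.1 kcal/mol at M06-2X/6-31G(d), 10.6 kcal/mol at ωB97X-D/6-311+G(d,p) and 9.9 kcal/mol at ωB97M-V/def2-TZVP. The blind forecast of 16.0 kcal/mol for the barrier in enthalpy above the separated molecules at ωB97M-V/def2-TZVP//B3LYP-D3(BJ)/def2-SVP in the gas phase proved 6.1 kcal/mol too high. For the step as a whole, the calculation arrives at a reaction energy of -51.9 kcal/mol at ωB97M-V/def2-TZVP//B3LYP-D3(BJ)/def2-SVP in the gas phase, in enthalpy, between the separate, relaxed molecules of the two sides.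

How far has the step come at the saddle point? By bond order is meant the Wiberg bond order in the IAO basis, by charge the IAO charge, at B3LYP-D3(BJ)/def2-SVP. The two forming bonds show a bond order of 0.32 for C7-C8 at the transition state and a bond order of 0.30 for O9-C3. Inside the partners, the computed structure has a bond order of 1.38 for C7-N6, a bond order of 2.52 for C8-C3 and a bond order of 1.23 for N6-O9. Charge crosses between the two molecules as well: partner A has given up 0.05 e of charge at the transition state, and partner B has taken up 0.05 e of charge at the transition state. Measured against the product, C7-C8 has covered 32% of the way to its product bond order at the transition state, and O9-C3 has covered 27% of the way to its product bond order. The two forming bonds have made 29% of their change in bond order on average. The blind forecast that the transition state would be early holds: the transition state is early.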